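`C[C:7]1=[CH:2][C@H:1]2[C:11](=O)[O:8][C@:4]1(C(F)(F)F)[CH:9]=[CH:3]2>>O=[C:11]=[O:8].C[c:7]1[c:4](C(F)(F)F)[cH:9][cH:3][cH:1][cH:2]1`

`CO[C@:4]12[CH:9]=[CH:3][C@H:1]([C:11](=O)[O:8]1)[CH:2]=[C:7]2C>>CO[c:4]1[cH:9][cH:3][cH:1][cH:2][c:7]1C.O=[C:11]=[O:8]`

As drawn, from left to right, either reaction is a retro-Diels-Alder loss of carbon dioxide from the bicyclic adduct of a 2-pyrone and an alkyne.

What stays the same in the trifluoromethyl member and the methoxy member is the skeleton and the bonds that break in it. Each reactant is a bicycle with two bridgehead carbons, C1 and C4, joined by three bridges: C2 and C7 with a double bond between them, C3 and C9 with a second double bond, and C11 and O8, an ester link in which C11 also carries a carbonyl oxygen. C1 bears a hydrogen, and C7 bears a methyl group. In both members C1-C11 and C4-O8 break, and no new bond forms. O8-C11 rises to a double bond, and C11 leaves with its two oxygens as carbon dioxide. C1-C2, C1-C3, C4-C7 and C4-C9 gain double-bond character. The carbons C1, C2, C7, C4, C9 and C3 make up the benzene ring of the second product, which keeps the methyl group on C7. The one group that is changed stands on C4: a trifluoromethyl group in the trifluoromethyl member, and a methoxy group, bound through its oxygen, in the methoxy member. It therefore sits directly on a reacting atom, the carbon that loses its bond to O8, and in the product it stands on the ring carbon next to C7.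

No lower barrier is named where the two lie within 1.0 kcal/mol; the level and the medium stay the same throughout: B3LYP-D3(BJ)/def2-SVP, in the gas phase; for either member a barrier is the height above the reactant at its lowest located minimum; each structure is optimised at B3LYP-D3(BJ)/def2-SVP, and the harmonic frequencies are computed on it at the same level; to get the zero-point-corrected energy, the harmonic vibrations' zero-point energy is added to the electronic energy. The trifluoromethyl member comes to a barrier of 16.1 kcal/mol in electronic energy, the methoxy member to one of 7.6 kcal/mol: the methoxy member has the lower barrier, by 8.5 kcal/mol. The barriers in the zero-point-corrected energy are 14.5 kcal/mol for the trifluoromethyl member and 6.6 kcal/mol for the methoxy member; the methoxy member's is the lower by 7.9 kcal/mol. Between electronic energy and the zero-point-corrected energy the two barriers move by -1.6 kcal/mol (the trifluoromethyl member) and -1.0 kcal/mol (the methoxy member): the gap (the methoxy member's barrier less the trifluoromethyl member's) goes from -8.5 kcal/mol to -7.9 kcal/mol and so moves by 0.6 kcal/mol. For the 329 pairs counted in this class, which 247 reactions make up, the sizes of the moves have these medians: 1.7 kcal/mol for a barrier, 0.1 kcal/mol for a gap; for eight of ten gaps the move is 0.2 kcal/mol or less; taken over the 129 pairs whose gap is called in electronic energy: the same order in the zero-point-corrected energy in 123, the other order in none, too close to call in 6; this pair is one of those counted. When a further pair of the class is taken up, what the gap is in electronic energy serves as the estimate in the zero-point-corrected energy, and eight of ten stay within 0.2 kcal/mol of that; against a gap's 0.1 kcal/mol, a barrier's own median move is 1.7 kcal/mol: twice as much or more; these numbers leave aside how near the harmonic treatment comes to the truth. This pair's own move of the gap, 0.6 kcal/mol, lies beyond the 0.2 kcal/mol that covers eight cases of ten; the order of the two holds, with the methoxy member the lower in electronic energy as in the zero-point-corrected energy.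

How often such an estimate holds was counted on some computed cases of the class; for further cases it may hold less often.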